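`Fc1ccc([N:4]=[N+:6]=[N-:2])cc1.C[C:9]#[CH:1]>>C[c:9]1[n:4](-c2ccc(F)cc2)[n:6][n:2][cH:1]1`

`C[Si](C)(C)C[N:4]=[N+:6]=[N-:2].C[C:9]#[CH:1]>>C[Si](C)(C)C[n:4]1[n:6][n:2][cH:1][c:9]1C`

One class holds both reactions shown: taken from left to right as drawn, either one is a 1,3-dipolar cycloaddition of an azide to an alkyne.

Both the 4-fluorophenyl member and the (trimethylsilyl)methyl member have the same alkyne on the left-hand side, with a methyl group on C9 and a hydrogen on C1. Beside it stands an organic azide, a chain of three nitrogens, N4, N6 and N2, with a plus charge drawn on N6 and a minus charge on N2. The right-hand side of each reaction is one molecule, a five-membered triazole ring made of N4, N6, N2, C1 and C9, with no formal charges. Two bonds are new there: N4-C9 and N2-C1. Gone are the triple bond between C9 and C1 and the double bonds of the azide chain, between N4 and N6 and between N6 and N2; each of these pairs of atoms stays joined by a ring bond. The one thing changed is the group on N4. In the 4-fluorophenyl member a benzene ring carbon is bonded to N4, and the fluorine stands on the ring carbon opposite it. In the (trimethylsilyl)methyl member a methylene carbon is bonded to N4, and the silicon is the next atom out. On both sides the group sits directly on N4, an atom whose bonds change, and on the right-hand side N4 is the ring neighbour of C9.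

Two reaction energies within 1.0 kcal/mol of each other are too close to call; otherwise the more negative one is named as the lower; right-hand side less left-hand side, taken between the separate, relaxed molecules of the two sides: that is either member's reaction energy; the same structures, those optimised at B3LYP-D3(BJ)/def2-SVP, are used at both levels; the four reaction energies are electronic energies, computed for the gas phase.

The reaction energies at M06-2X/def2-TZVP are -67.1 kcal/mol (the 4-fluorophenyl member) and -72.9 kcal/mol (the (trimethylsilyl)methyl member): the (trimethylsilyl)methyl member is lower in reaction energy by 5.8 kcal/mol.

For the reaction energy at ωB97M-V/def2-TZVP the calculation returns -70.7 kcal/mol for the 4-fluorophenyl member and -76.2 kcal/mol for the (trimethylsilyl)methyl member, so that the (trimethylsilyl)methyl member lies 5.5 kcal/mol lower.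

On paper, the (trimethylsilyl)methyl member's reaction forwards and the 4-fluorophenyl member's backwards add up to an exchange, whose energy is the (trimethylsilyl)methyl member's reaction energy less the 4-fluorophenyl member's.

As the level changes, the 4-fluorophenyl member's reaction energy shifts by -3.6 kcal/mol, the (trimethylsilyl)methyl member's by -3.3 kcal/mol; the difference was -5.8 kcal/mol and becomes -5.5 kcal/mol: a change of 0.3 kcal/mol.

For 697 counted pairs from 504 reactions of the class, signs aside, the median is 3.5 kcal/mol for a reaction energy's shift and 0.2 kcal/mol for a difference's change, and 0.4 kcal/mol bounds the change in eight pairs out of ten; 469 pairs can be ranked at M06-2X/def2-TZVP, and at ωB97M-V/def2-TZVP the ranking is unchanged in 432, reversed in none and lost, as too close, in 37; this pair is one of the pairs counted for the class.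

In the case of one more pair from this class, take the difference as it stands at M06-2X/def2-TZVP and use that value at ωB97M-V/def2-TZVP: eight pairs out of ten stay within 0.4 kcal/mol; of the 469 ranked pairs the ranking survives in 432; a difference changes by 0.2 kcal/mol in the median, a reaction energy on its own shifts by 3.5 kcal/mol: at least twice as much; agreement between the two settings is counted; the accuracy of either level is a separate matter.

Carried over unchanged, this pair's difference would be off by 0.3 kcal/mol, within the 0.4 kcal/mol allowed; at M06-2X/def2-TZVP as at ωB97M-V/def2-TZVP, the lower reaction energy belongs to the (trimethylsilyl)methyl member.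

How often such an estimate holds was counted on some computed cases of the class; for further cases it may hold less often.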